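In `COC[N:2]=[N+:6]=[N-:9].C[C:3](C)=[CH:7]OC(F)(F)F>>COC[N:2]1[N:6]=[N:9][C:3](C)(C)[C@H:7]1OC(F)(F)F` two new bonds have to be made, N2-C7 and N9-C3. As drawn, no bond breaks, yet N2-N6 drops to a single bond, and C7-C3 drops to a single bond as well. The three nitrogens N2, N6 and N9 and the carbons C3 and C7 end up in one ring of five atoms. C3 carries two methyl groups, and C7 carries the oxygen of the trifluoromethoxy group. As drawn, from left to right, this step is a 1,3-dipolar cycloaddition of an azide to an alkene.

The path between these structures passes a saddle point. How high does it stand? What follows is electronic energy at ωB97M-V/def2-TZVP on geometries from B3LYP-D3(BJ)/def2-SVP in the gas phase, with each barrier counted from the separated molecules, wherever nothing else is named. On that basis, the calculation finds a barrier that comes to 21.7 kcal/mol above the separated molecules, in electronic energy at ωB97M-V/def2-TZVP//B3LYP-D3(BJ)/def2-SVP in the gas phase.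

Is that the one figure that can be called the barrier of this saddle point? The vibrations come in next. With zero-point energy included, the step has a barrier that comes to 22.8 kcal/mol above the separated molecules, in electronic energy with zero-point energy at ωB97M-V/def2-TZVP//B3LYP-D3(BJ)/def2-SVP in the gas phase. The barrier, counted from the separated molecules, rises by 1.1 kcal/mol when electronic energy with zero-point energy takes the place of electronic energy at B3LYP-D3(BJ)/def2-SVP in the gas phase. Enthalpy gives a barrier that comes to 22.1 kcal/mol above the separated molecules, in enthalpy at ωB97M-V/def2-TZVP//B3LYP-D3(BJ)/def2-SVP in the gas phase. The barrier, counted from the separated molecules, moves by 0.4 kcal/mol when enthalpy takes the place of electronic energy at B3LYP-D3(BJ)/def2-SVP in the gas phase: the two values count as about the same.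

What does free energy make of the same saddle point? With harmonic vibrations it gives a barrier that comes to 37.1 kcal/mol above the separated molecules, in free energy (harmonic, 1 atm) at ωB97M-V/def2-TZVP//B3LYP-D3(BJ)/def2-SVP in the gas phase. The barrier, counted from the separated molecules, rises by 15.4 kcal/mol when free energy (harmonic, 1 atm) takes the place of electronic energy at B3LYP-D3(BJ)/def2-SVP in the gas phase.

And how are the soft vibrations counted? The treatment of low modes after Grimme gives each vibration an entropy between that of a harmonic oscillator and that of a free rotor, the closer to the rotor the softer the vibration, while zero-point energy and enthalpy stay harmonic. Treated this way, the step has a barrier that comes to 37.3 kcal/mol above the separated molecules, in free energy (low modes after Grimme, 1 atm) at ωB97M-V/def2-TZVP//B3LYP-D3(BJ)/def2-SVP in the gas phase. The barrier, counted from the separated molecules, rises by 15.6 kcal/mol when free energy (low modes after Grimme, 1 atm) takes the place of electronic energy at B3LYP-D3(BJ)/def2-SVP in the gas phase.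

What does the standard state change? With harmonic vibrations, the other standard state brings a barrier that comes to 35.2 kcal/mol above the separated molecules, in free energy (harmonic, 1 M) at ωB97M-V/def2-TZVP//B3LYP-D3(BJ)/def2-SVP in the gas phase. The barrier, counted from the separated molecules, rises by 13.5 kcal/mol when free energy (harmonic, 1 M) takes the place of electronic energy at B3LYP-D3(BJ)/def2-SVP in the gas phase. With the low modes after Grimme, the same choice brings a barrier that comes to 35.4 kcal/mol above the separated molecules, in free energy (low modes after Grimme, 1 M) at ωB97M-V/def2-TZVP//B3LYP-D3(BJ)/def2-SVP in the gas phase. The barrier, counted from the separated molecules, rises by 13.7 kcal/mol when free energy (low modes after Grimme, 1 M) takes the place of electronic energy at B3LYP-D3(BJ)/def2-SVP in the gas phase.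

What happens when the geometries stay as they are and the level of theory changes? On the geometries optimised at B3LYP-D3(BJ)/def2-SVP, the saddle point's and those of the minima on both sides, the barrier in electronic energy above the separated molecules in the gas phase comes to 14.3 kcal/mol at B3LYP-D3(BJ)/def2-SVP, 13.6 kcal/mol at B3LYP-D3(BJ)/6-31G(d), 18.0 kcal/mol at M06-2X/6-31G(d), 20.9 kcal/mol at ωB97X-D/6-311+G(d,p) and 21.7 kcal/mol at ωB97M-V/def2-TZVP. Each of these can be set beside the geometries' own level. In that comparison, in electronic energy in the gas phase, the change from B3LYP-D3(BJ)/def2-SVP to B3LYP-D3(BJ)/6-31G(d)//B3LYP-D3(BJ)/def2-SVP moves the barrier, counted from the separated molecules, by 0.7 kcal/mol: the two values count as about the same. Next, in electronic energy in the gas phase, the change from B3LYP-D3(BJ)/def2-SVP to M06-2X/6-31G(d)//B3LYP-D3(BJ)/def2-SVP raises the barrier, counted from the separated molecules, by 3.7 kcal/mol. Then, in electronic energy in the gas phase, the change from B3LYP-D3(BJ)/def2-SVP to ωB97X-D/6-311+G(d,p)//B3LYP-D3(BJ)/def2-SVP raises the barrier, counted from the separated molecules, by 6.6 kcal/mol.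

Where does the step lead, once the ring has closed? The step has a reaction energy that comes to -23.7 kcal/mol between the minima at the two ends of the path, in electronic energy at B3LYP-D3(BJ)/def2-SVP in the gas phase. It also has a reaction energy that comes to -29.0 kcal/mol between the minima at the two ends of the path, in electronic energy at ωB97M-V/def2-TZVP//B3LYP-D3(BJ)/def2-SVP in the gas phase.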